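`COC(=O)C[n:3]1[n:8][n:9][c:5](C)[n:4]1`

A: On the drawn ring, N3 carries a methylene that bears the methyl ester, and C5 carries a methyl group. N4 links N3 and C5, while N8 and N9 link them the other way round.

B: And what is drawn as the change?

A: The step reads `COC(=O)C[n:3]1[n:8][n:9][c:5](C)[n:4]1>>COC(=O)C[N-:3][N+:4]#[C:5]C.[N:8]#[N:9]`. C5-N9 and N3-N8 break, and the other side shows `CC#[N+][N-]CC(=O)OC` beside `N#N`.

B: What kind of step is that?

A: As drawn, from left to right, this step is a loss of dinitrogen from a 2,5-disubstituted tetrazole to a nitrile imine.

B: What should the barrier depend on, going by the structures alone?

A: The forecaster reasoned that the ring would open in one motion. It expected the cost to come from stretching two strong bonds at once, before the new triple bonds develop. The forecaster thought both substituents would matter only mildly.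

B: And the energy of the products?

A: The forecaster reasoned that the step would give up the ring and two bonds. It argued that only the dinitrogen triple bond and a dipole with poor charge separation would be gained. The forecaster expected the nitrile imine to lie above the ring.

B: Then let us count. What is the convention?

A: Unless something else is named, an energy here is an electronic energy at ωB97M-V/def2-TZVP on geometries from B3LYP-D3(BJ)/def2-SVP in the gas phase, and a barrier is counted from the reactant at its lowest located minimum.

B: How high is the saddle point?

A: The calculation gives a barrier of 48.2 kcal/mol in electronic energy above the reactant at its lowest located minimum at ωB97M-V/def2-TZVP//B3LYP-D3(BJ)/def2-SVP in the gas phase.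

B: And the forecast of that barrier?

A: The blind forecast of 41.0 kcal/mol for the barrier in electronic energy above the reactant at its lowest located minimum at ωB97M-V/def2-TZVP//B3LYP-D3(BJ)/def2-SVP in the gas phase came out 7.2 kcal/mol too low.

B: Is there another starting point?

A: The path has its own reactant end, and that start gives a barrier of 48.3 kcal/mol in electronic energy above the minimum at the reactant end of the path at ωB97M-V/def2-TZVP//B3LYP-D3(BJ)/def2-SVP in the gas phase.

B: Same geometries, other levels?

A: The barrier in electronic energy above the reactant at its lowest located minimum in the gas phase, always with the saddle point and the minima on both sides as optimised at B3LYP-D3(BJ)/def2-SVP, comes to 41.8 kcal/mol at B3LYP-D3(BJ)/def2-SVP, 40.4 kcal/mol at B3LYP-D3(BJ)/6-31G(d), 46.8 kcal/mol at M06-2X/def2-TZVP, 48.8 kcal/mol at ωB97X-D/6-311+G(d,p) and 48.2 kcal/mol at ωB97M-V/def2-TZVP.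

B: What are the shifts against the level of the geometries?

A: For the first comparison, set against B3LYP-D3(BJ)/def2-SVP, B3LYP-D3(BJ)/6-31G(d)//B3LYP-D3(BJ)/def2-SVP lowers the barrier, counted from the reactant at its lowest located minimum, by 1.3 kcal/mol, both in electronic energy in the gas phase.

B: The next one?

A: Here, set against B3LYP-D3(BJ)/def2-SVP, M06-2X/def2-TZVP//B3LYP-D3(BJ)/def2-SVP raises the barrier, counted from the reactant at its lowest located minimum, by 5.0 kcal/mol, both in electronic energy in the gas phase.

B: And the remaining one?

A: Finally, set against B3LYP-D3(BJ)/def2-SVP, ωB97X-D/6-311+G(d,p)//B3LYP-D3(BJ)/def2-SVP raises the barrier, counted from the reactant at its lowest located minimum, by 7.1 kcal/mol, both in electronic energy in the gas phase.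

B: What does a continuum around the molecule do?

A: Take two models of one solvent: going from the gas phase to a conductor-like polarizable continuum model of acetonitrile at B3LYP-D3(BJ)/def2-SVP, in electronic energy, raises the barrier, counted from the reactant at its lowest located minimum, by 2.1 kcal/mol, and going from the gas phase to the SMD (solvation model based on density) continuum model of acetonitrile at B3LYP-D3(BJ)/def2-SVP, in electronic energy, raises the barrier, counted from the reactant at its lowest located minimum, by 3.4 kcal/mol.

B: The second solvent?

A: The same two kinds of model apply: going from the gas phase to a conductor-like polarizable continuum model of toluene at B3LYP-D3(BJ)/def2-SVP, in electronic energy, raises the barrier, counted from the reactant at its lowest located minimum, by 1.3 kcal/mol, and going from the gas phase to the SMD (solvation model based on density) continuum model of toluene at B3LYP-D3(BJ)/def2-SVP, in electronic energy, raises the barrier, counted from the reactant at its lowest located minimum, by 2.4 kcal/mol.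

B: Where does the step lead?

A: The step has a reaction energy in electronic energy between the minima at the two ends of the path at ωB97M-V/def2-TZVP//B3LYP-D3(BJ)/def2-SVP in the gas phase that comes to 22.3 kcal/mol. Its path also shows a reaction energy in electronic energy between the minima at the two ends of the path at B3LYP-D3(BJ)/def2-SVP in the gas phase that comes to 20.5 kcal/mol. The calculation finds a reaction energy in electronic energy between the separate, relaxed molecules of the two sides at ωB97M-V/def2-TZVP//B3LYP-D3(BJ)/def2-SVP in the gas phase that comes to 24.3 kcal/mol. The blind forecast of 14.0 kcal/mol for the reaction energy in electronic energy between the separate, relaxed molecules of the two sides at ωB97M-V/def2-TZVP//B3LYP-D3(BJ)/def2-SVP in the gas phase came out 10.3 kcal/mol too low.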